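On seeing a ketene and a ketene acetal, the forecaster thought of a thermal cycloaddition that closes a cyclobutanone. The structures are `CS[CH:7]=[C:3]=O` and `[CH2:5]=[C:1](OC)OC`, and the product is `CO[C:1]1(OC)[CH2:5][C@@H:7](SC)[C:3]1=O`, a four-membered ring that carries a carbonyl group, two methoxy groups on one carbon and a methylthio group on another. Partner A is `CS[CH:7]=[C:3]=O`, which bears C3 and C7, and partner B is `[CH2:5]=[C:1](OC)OC`, which bears C1 and C5. As drawn, C3 is the central carbon of the cumulated system and C7 is its outer carbon, which bears the methylthio group. C1 is the carbon with the two methoxy groups, and C5 is the unsubstituted methylene end. Two new bonds are needed: C3-C1 forms and C7-C5 forms, while C7-C3 drops to a single bond and C1-C5 drops to a single bond.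

The forecaster reasoned that the two methoxy groups make C5 the nucleophilic end of partner B and C1 its electrophilic end. It reasoned that a bond from C1 to C3 could draw on no stabilised positive charge at the carbon with the methoxy groups, and that any positive character would fall on C5. The forecaster concluded that the pairing of the ends is electronically mismatched, and it expected the barrier to stand above that of the matched pairing. The cost of bringing two gas-phase molecules together was expected to add to it. The forecaster mistakenly credited the methylthio group with lending C7 some nucleophilic character, which that carbon owes to the ketene oxygen, and argued from this that C7-C5 would begin to form alongside the other bond. It therefore expected the two forming bonds to be close to each other in length. The C3-C1 contact was expected to be the somewhat shorter one, because the forecaster judged C3 to be the better acceptor. The forecaster pictured a transition state roughly midway, with both bonds expected to be partly made.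

The geometry of the saddle point comes first. The optimised structure has a C7-C5 distance of 2.55 Å at the transition state. The forecast of 2.45 Å for C7-C5 was 0.10 Å too short, which counts as a hit. For the other new bond the calculation finds a C3-C1 distance of 1.73 Å. On this contact, the forecast of 2.15 Å for C3-C1 was 0.42 Å too long. The two forming bonds thus differ more in length than the forecaster expected. For reference, the finished ring has a C7-C5 distance of 1.56 Å at the product end of the path and a C3-C1 distance of 1.57 Å.

How far has each bond come at the saddle point? For what follows, charges are IAO charges and bond orders are Wiberg bond orders in the IAO basis, at B3LYP-D3(BJ)/def2-SVP. The saddle point shows a bond order of 0.24 for C7-C5 at the transition state and a bond order of 0.61 for C3-C1. Expressed as progress, C7-C5 stands at 24% of its change in bond order, and C3-C1 stands at 70% of its change in bond order. The other two bonds of the list stand at a bond order of 1.31 for C7-C3 and a bond order of 1.15 for C1-C5. On average the two forming bonds stand at 47% of their change in bond order. As to the place of the saddle point on the path, the blind forecast that the transition state would be central holds: the transition state is central.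

Charge moves between the two molecules as well: partner B has given up 0.17 e of charge at the transition state. The frontier orbitals give the direction, because the gap from the HOMO of partner B to the LUMO of partner A at B3LYP-D3(BJ)/def2-SVP, 4.2 eV, is smaller than the gap from the HOMO of partner A to the LUMO of partner B at B3LYP-D3(BJ)/def2-SVP, 8.0 eV.

The height of the saddle point remains. For the energies, the level is ωB97M-V/def2-TZVP//B3LYP-D3(BJ)/def2-SVP in the gas phase and the energies are given in free energy (low modes after Grimme, 1 atm), unless something else is named; a barrier is counted from the separated molecules. Bending the two molecules into shape has its price, and the electronic distortion energy of partner A at B3LYP-D3(BJ)/def2-SVP in the gas phase, 35.0 kcal/mol, is larger than that of partner B, 18.4 kcal/mol. Against this stands an electronic interaction energy of -33.4 kcal/mol between the two distorted partners at the transition state at B3LYP-D3(BJ)/def2-SVP in the gas phase. The result at the geometry level is a 20.1 kcal/mol barrier in electronic energy above the separated molecules at B3LYP-D3(BJ)/def2-SVP in the gas phase. The ring formation itself comes with a reaction energy of -5.7 kcal/mol in free energy (low modes after Grimme, 1 atm) between the separate, relaxed molecules of the two sides at ωB97M-V/def2-TZVP//B3LYP-D3(BJ)/def2-SVP in the gas phase. The climb to the saddle point comes out as a 44.5 kcal/mol barrier in free energy (low modes after Grimme, 1 atm) above the separated molecules at ωB97M-V/def2-TZVP//B3LYP-D3(BJ)/def2-SVP in the gas phase. The blind forecast of 27.0 kcal/mol for the barrier in free energy (low modes after Grimme, 1 atm) above the separated molecules at ωB97M-V/def2-TZVP//B3LYP-D3(BJ)/def2-SVP in the gas phase was 17.5 kcal/mol too low.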